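I start at the reactant end, with two separate molecules. One is the aryl azide `FC(F)(F)c1ccc([N:9]=[N+:1]=[N-:7])cc1`. The other is the vinyl selenide `C[Se][CH:6]=[CH2:5]`. I read the azide chain along its labels. N9 carries the ring with the trifluoromethyl group. N1 sits in the middle and bears the positive formal charge. N7 is the terminal nitrogen with the negative formal charge. In the alkene, C5 is the methylene end. C6 carries the methylselanyl group.

Now the product, `C[Se][C@H:6]1[N:7]=[N:1][N:9](c2ccc(C(F)(F)F)cc2)[CH2:5]1`. It holds a new ring, and I trace it atom by atom: C6, N7, N1, N9, C5, and back to C6. That ring has five members. So two bonds form. N9-C5 is a new bond. N7-C6 is a new bond. I check the pairing once more: the aryl-bearing nitrogen goes to the methylene carbon, the terminal nitrogen goes to the selenium-bearing carbon. Good. C5-C6 drops to a single bond. N9-N1 drops to a single bond. No bond is broken outright.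

I write down what is open. Where on the path does the transition state lie? How high is it? Do the two new bonds change together, or one after the other?

I need two conventions, and I fix them now. On counting bonds: by bond order is meant the Wiberg bond order in the IAO basis. On energies: unless something else is named, an energy here is an electronic energy at B3LYP-D3(BJ)/def2-SVP in the gas phase, and a barrier is counted from the complex of the two partners.

I walk the path from the reactant side. What I look at is the pair of gaps between the partners, from N9 to C5 and from N7 to C6. At the start of the stretch the computed path has this: 1% into the stretch of the path in which the bonds change, the electronic energy at B3LYP-D3(BJ)/def2-SVP in the gas phase stands at 11.2 kcal/mol above the complex of the two partners; N9-C5 is 2.51 Å long (bond order 0.06), N7-C6 is 2.70 Å long (0.05).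

I commit to watching the same two gaps further on, and the energy alongside them. The next stop is the top of the profile. The reacting atoms form a ring of five atoms there. In the optimised saddle-point region, 45% into that stretch the energy stands at 21.0 kcal/mol; N9-C5 is 2.12 Å long (bond order 0.34), N7-C6 is 2.17 Å long (0.35).

That locates the top for me: the transition state lies at 45% of the stretch of the path in which the bonds change.

Next, the height. Along this path the calculation gives a barrier of 21.0 kcal/mol in electronic energy above the complex of the two partners at B3LYP-D3(BJ)/def2-SVP in the gas phase. A single-point energy on the same geometries yields a barrier of 25.4 kcal/mol in electronic energy above the complex of the two partners at ωB97M-V/def2-TZVP//B3LYP-D3(BJ)/def2-SVP in the gas phase.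

One question remains, the sequence of the two new bonds. I take each bond's midpoint in turn. For the bond at the methylene end, N9-C5 reaches half of its change at 57% of the stretch of the path in which the bonds change. For the bond at the selenium-bearing carbon, N7-C6 reaches half of its change at 56% of that stretch. As for the sequence, along the path N7-C6 and N9-C5 change together.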